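Which bonds have to be made and which have to change in `O=[C:2]=[CH:6]F.O=[C:7]=[CH:3]F>>O=[C:2]1[C@@H:6](F)[C:7](=O)[C@@H:3]1F`? Two bonds form, C6-C7 and C2-C3, each joining a carbon of one molecule to a carbon of the other.

The step drawn here, read from left to right, is a [2+2] cycloaddition of two ketenes to a cyclobutane-1,3-dione.

What stands on each side? The left side holds two molecules of one ketene, `O=C=CF`, labelled apart: C2 and C6 in the one, C7 and C3 in the other. The right side holds one molecule, `O=C1[C@H](F)C(=O)[C@H]1F`, built on a single ring of four carbon atoms.

What becomes of the double bonds between carbons? C6-C2 drops to a single bond, and C3-C7 drops to a single bond. The drawing breaks no bond outright.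

What sits at the reacting atoms? C2 and C7 are carbonyl carbons on both sides. C6 and C3 each carry one fluorine and one hydrogen, and on the product side each is a stereocentre, drawn with a defined configuration. Each new bond joins a fluorine-bearing carbon of one molecule to a carbonyl carbon of the other.

The two reaction energies told here are taken between the separate, relaxed molecules of the two sides, as the product side's energy less the reactant side's; the class is one in which two molecules become one; everything here is at B3LYP-D3(BJ)/def2-SVP in the gas phase, the geometries and harmonic frequencies too; 298.15 K, every species an ideal gas at 1 atm.

This step's reaction energy: -41.8 kcal/mol in electronic energy, -25.5 kcal/mol in free energy; the correction is +16.3 kcal/mol.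

The entropy term alone comes to +13.8 kcal/mol: the product is one molecule where two moved and turned freely, and that motion is now vibration; beside the entropy term stands +2.5 kcal/mol of zero-point energy and thermal enthalpy.

Leaving the class aside and counting all 22,021 computed steps in which two molecules become one, none larger than 28 non-hydrogen atoms, around a median of +18.1 kcal/mol, four in five of the corrections lie from +16.1 kcal/mol to +19.7 kcal/mol; so a step of no known class is estimated by its electronic reaction energy plus 18.1 kcal/mol, with 2.0 kcal/mol as the margin. That margin comes from the classes counted, most of them cycloadditions, and does not hold for every class: many steps that join two molecules add only about 15 kcal/mol.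

Within the class, over 52 counted steps, the correction has its median at +16.6 kcal/mol; +15.8 kcal/mol to +17.3 kcal/mol holds four of five; the step told here stands inside that range.

With the class known, add 16.6 kcal/mol to a further step's electronic reaction energy to get the one in free energy, with a margin of 0.8 kcal/mol, as far as that range reaches from the median; neither margin says how accurate a reaction energy is at this level: each measures the spread of the correction.

Worked on this step, the rule by the count of molecules gives -23.7 kcal/mol; computed: -25.5 kcal/mol; 1.8 kcal/mol apart, inside the count's margin of 2.0 kcal/mol.

Worked with the class's median, -41.8 kcal/mol plus 16.6 kcal/mol comes to -25.2 kcal/mol, 0.3 kcal/mol from the computed -25.5 kcal/mol, inside the class's margin of 0.8 kcal/mol; here the class's rule comes nearer.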